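`O[C@H:2]1[CH2:7]N[C@H:3]1[CH:1]=[O:5]`

A: Begin with the bonds. O5-H7 forms. C7-H7 breaks and C2-C3 breaks. That is what it takes to turn `O[C@H:2]1[CH2:7]N[C@H:3]1[CH:1]=[O:5]` into `O[CH:2]=[CH:7]N[CH:3]=[CH:1][OH:5]`.

B: Read me the connectivity.

A: The reactant holds a four-membered ring made of C2, C7, the nitrogen and C3. C2 carries the hydroxyl group. C3 carries the aldehyde carbon C1, which is doubly bonded to O5. H7 is a hydrogen on C7.

B: So H7 travels from C7 to the aldehyde oxygen, and the ring bond C2-C3 opens. What happens to the bonds in between?

A: C2-C7 rises to a double bond, C3-C1 rises to a double bond, and C1-O5 drops to a single bond. The product is an open chain with two enol ends joined through the nitrogen.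

B: Which atoms take part at the saddle point?

A: O5, H7, C7, C2, C3 and C1. At the transition state the reacting atoms form a ring of six atoms.

B: Then to the questions. How high is the barrier, and how does the number depend on the level chosen for the energy?

A: The convention comes before any number: the level is B3LYP-D3(BJ)/def2-SVP in the gas phase and the energies are given in electronic energy, unless something else is named; a barrier is counted from the minimum at the reactant end of the path. All geometries, the saddle point and the minima on both sides, were optimised there; every other level is a single point on them.

B: And the barrier at the geometry's own level?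

A: The calculation finds a barrier in electronic energy above the minimum at the reactant end of the path at B3LYP-D3(BJ)/def2-SVP in the gas phase that comes to 47.0 kcal/mol.

B: What separates the two end minima?

A: The same optimisations yield a reaction energy of 0.6 kcal/mol in electronic energy between the minima at the two ends of the path at B3LYP-D3(BJ)/def2-SVP in the gas phase.

B: Now the closest relative by name, with the same basis set.

A: That single point comes out with a barrier in electronic energy above the minimum at the reactant end of the path at B3LYP/def2-SVP//B3LYP-D3(BJ)/def2-SVP in the gas phase that comes to 47.2 kcal/mol. As for the shift, going from B3LYP-D3(BJ)/def2-SVP to B3LYP/def2-SVP//B3LYP-D3(BJ)/def2-SVP, in electronic energy in the gas phase, moves the barrier, counted from the minimum at the reactant end of the path, by 0.3 kcal/mol, which counts as about the same. For the ends of the path it has a reaction energy of 0.5 kcal/mol in electronic energy between the minima at the two ends of the path at B3LYP/def2-SVP//B3LYP-D3(BJ)/def2-SVP in the gas phase.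

B: Next the two levels with the other basis set. Take them one by one.

A: For the next one the computed value is a barrier in electronic energy above the minimum at the reactant end of the path at M06-2X/def2-TZVP//B3LYP-D3(BJ)/def2-SVP in the gas phase that comes to 54.6 kcal/mol. Against the geometry's own level, going from B3LYP-D3(BJ)/def2-SVP to M06-2X/def2-TZVP//B3LYP-D3(BJ)/def2-SVP, in electronic energy in the gas phase, raises the barrier, counted from the minimum at the reactant end of the path, by 7.7 kcal/mol. Between the end minima stands a reaction energy of 1.1 kcal/mol in electronic energy between the minima at the two ends of the path at M06-2X/def2-TZVP//B3LYP-D3(BJ)/def2-SVP in the gas phase.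

B: And the remaining one?

A: There the step has a barrier in electronic energy above the minimum at the reactant end of the path at ωB97M-V/def2-TZVP//B3LYP-D3(BJ)/def2-SVP in the gas phase that comes to 55.4 kcal/mol, and with it a reaction energy of 5.3 kcal/mol in electronic energy between the minima at the two ends of the path at ωB97M-V/def2-TZVP//B3LYP-D3(BJ)/def2-SVP in the gas phase.

B: What is its shift?

A: Going from B3LYP-D3(BJ)/def2-SVP to ωB97M-V/def2-TZVP//B3LYP-D3(BJ)/def2-SVP, in electronic energy in the gas phase, raises the barrier, counted from the minimum at the reactant end of the path, by 8.5 kcal/mol.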